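On the drawing, a benzene ring carries a methyl ester on one side and, opposite it, a two-carbon chain that ends in a methyl selenoxide: `COC(=O)c1ccc([CH2:8][CH2:3][Se@:6](C)=[O:9])cc1>>COC(=O)c1ccc([CH:8]=[CH2:3])cc1.C[Se:6][OH:9]`. As drawn, from left to right, this step is a selenoxide syn elimination.

Start with the chain in the reactant. C8 is the carbon joined to the ring. It bears two hydrogens, and the notation names one of them, H8. C3 is the neighbouring carbon, a methylene group, and it links C8 to Se6. Se6 carries C3, a methyl group and O9, with a double bond drawn to O9, and the drawing fixes the configuration at selenium. The named atoms are strung along one chain: H8 on C8, C8 on C3, C3 on Se6, Se6 on O9. The ester group stands para to the chain. Neither the ester group, the ring atoms nor the methyl group on selenium carries a label, and none of their bonds changes in this step.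

Now the bonds that do change. H8-O9 forms. H8-C8 breaks, and C3-Se6 breaks. C8-C3 rises to a double bond, and Se6-O9 drops to a single bond.

One molecule gives two. The ring with its ester group now carries a vinyl group, `[CH2:3]=[CH:8]c1ccc(C(=O)OC)cc1`, in which C8 bears one hydrogen and C3 is a methylene end with two. The other product is the small selenium molecule `C[Se:6][OH:9]`, in which Se6 bears its methyl group and O9, and O9 bears the former H8.

Both barriers count from the reactant at its lowest located minimum, at B3LYP-D3(BJ)/def2-SVP in the gas phase, with geometries and harmonic frequencies of that level; in this class one molecule passes through the saddle point. Added here is the change in zero-point energy, the energy that a molecule's vibrations keep even at absolute zero. In electronic energy 17.7 kcal/mol, with zero-point energy 14.0 kcal/mol: this reaction's correction comes to -3.7 kcal/mol. Over 69 counted reactions of the class: a median of -3.6 kcal/mol, -3.9 kcal/mol to -3.3 kcal/mol for four in five. Among these reactions a correction of -3.6 kcal/mol brought the electronic barrier to the one with zero-point energy, within a margin of 0.3 kcal/mol, in at least four cases in five. 17.7 kcal/mol less 3.6 kcal/mol leaves 14.1 kcal/mol; computed: 14.0 kcal/mol; the gap, 0.1 kcal/mol, lies inside the margin.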